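A synthetic chemist reads this one off the drawing, one molecule going to two: `[H]/N=C(/C)N(O)[CH2:4][OH:7]>>[H]/N=C(/C)N(O)[CH:4]=[O:7].[H][H]`. The steps of one class all share one pattern of changing bonds between the same elements; in this step a hydrogen-hydrogen bond forms, a carbon-hydrogen bond breaks, a hydrogen-oxygen bond breaks and a carbon-oxygen single bond becomes a double bond; the members are steps that start from one molecule, taken from two public data sets and computed anew. The class takes in which changing bonds share an atom and leaves out all else in a structure; in size the members go up to 9 non-hydrogen atoms. The reacting atoms lie in a hydroxymethyl group, and that group is attached to a nitrogen. This nitrogen also carries a hydroxyl group and a carbon that holds a methyl group and a double bond to a second nitrogen with one hydrogen. The starting material, `[H]/N=C(/C)N(O)[CH2:4][OH:7]`, is an open chain with no ring. C4 is the carbon of the hydroxymethyl group: it bears O7, the nitrogen, H4 and another hydrogen without a label. The molecule has two oxygens, and the labelled one, O7, is the one on C4, bonded to H7. H4 and H7 start on neighbouring atoms, one on each end of C4-O7. The C4-H4 bond breaks, the O7-H7 bond breaks, and the new bond H7-H4 forms. C4-O7 rises to a double bond. At the saddle point the reacting atoms C4, O7, H7 and H4 form a ring of four atoms. New in the product `[H]/N=C(/C)N(O)[CH:4]=[O:7]` is a formyl group on the nitrogen, with one hydrogen on C4 and none on O7; the other product is `[H][H]`. Electronic energies in the gas phase, barriers from the minimum at the reactant end of the path; both levels on geometries from B3LYP-D3(BJ)/def2-SVP. This step's barrier reads 83.5 kcal/mol at M06-2X/def2-TZVP and 81.5 kcal/mol at ωB97M-V/def2-TZVP, a move by -2.0 kcal/mol. Of its class 106 steps are computed alike: for them that move has a median of -1.8 kcal/mol, and eight of ten lie between -2.7 kcal/mol and -1.4 kcal/mol: this step lies inside that span. To estimate the barrier at ωB97M-V/def2-TZVP of a next step computed alike, take its barrier at M06-2X/def2-TZVP, add the median of the class and keep 0.9 kcal/mol as allowance; eight of ten or more of the counted steps lay inside. Left as it stands, this step's 83.5 kcal/mol at M06-2X/def2-TZVP lies 2.0 kcal/mol from its barrier at ωB97M-V/def2-TZVP; the class's median added gives a sum of 81.7 kcal/mol, 0.2 kcal/mol away: within the allowance. This step is one of the 106 steps counted.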